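Question: how far along its path does the saddle point of this step lie, how does that go with the reaction energy, and does this step go with its class?

Answer: the drawn reaction, `COC(=O)[C:9]1=[C:5](C(F)(F)F)[C@:7]2(F)[C:11](=O)[O:2][C@H:8]1[CH:1]=[CH:10]2>>O=[C:11]=[O:2].COC(=O)[c:9]1[cH:8][cH:1][cH:10][c:7](F)[c:5]1C(F)(F)F`, shows these groups on and beside the reacting atoms. C7 bears a fluorine atom and is bonded to C5, which bears the trifluoromethyl group. C8 bears one hydrogen and is bonded to C9, which bears the methyl ester group. C1 and C10 bear one hydrogen each. C11 is a carbonyl carbon, with its own oxygen as a double-bonded partner and O2 as a single-bonded one.

As drawn, from left to right, this step is a retro-Diels-Alder loss of carbon dioxide from the bicyclic adduct of a 2-pyrone and an alkyne.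

The reactant is a bicycle with C7 and C8 as its bridgeheads. Three links of two atoms each join them: C5 and C9, doubly bonded to each other; C10 and C1, also doubly bonded to each other; and C11 and O2, the carbonyl carbon and the ring oxygen of the lactone link. The products are carbon dioxide and a substituted benzene, the methyl benzoate that keeps all three substituents of the reactant.

Two bonds break in this step: C7-C11 at one bridgehead and C8-O2 at the other. The whole lactone link leaves as carbon dioxide, which holds C11, O2 and the carbonyl oxygen. O2-C11 rises to a double bond in that molecule. The six carbons C7, C5, C9, C8, C1 and C10 remain bonded in their ring and make up the benzene ring of the second product. C7-C10, C7-C5, C1-C8 and C8-C9, drawn single in the reactant, gain double-bond character there. C10-C1 and C5-C9, drawn double in the reactant, are ring bonds of the same benzene ring. In that product C7 still bears the fluorine atom, C5 the trifluoromethyl group and C9 the methyl ester group, while C8, C1 and C10 each bear a hydrogen.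

At B3LYP-D3(BJ)/def2-SVP in the gas phase: electronic energies, counted from the minimum at the reactant end of the path; a bond's progress is the share made of its change in Wiberg bond order between the path's two ends. This step's barrier is 15.0 kcal/mol and its reaction energy -56.7 kcal/mol. The saddle point has C7-C11 at 1.82 Å (bond order 0.56) and C8-O2 at 1.87 Å (bond order 0.48). 41%: so far, on the mean, the two breaking bonds have come at the saddle point; over 372 steps of the class, computed alike, the median is 39%, and the middle eight tenths run from 36% to 41%: this step lies at the upper edge of that span, within a point of its end. Up to a reaction energy of -53.4 kcal/mol, their median, these steps make up the more downhill half, with saddle points at a median of 39%; the other half at 39%: within a point of each other: in this class the two halves do not part; this step is of the more downhill half. Beside two other classes computed alike, from the most downhill on, each with its median reaction energy and the median of how far the bonds have come at its saddle points: this step's own class, 372 steps: -53.4 kcal/mol, 39%; 181 steps of the kind a Diels-Alder reaction of a 2-pyrone with an alkene: -14.4 kcal/mol, 40%; 494 steps of the kind a retro-hetero-Diels-Alder loss of carbon dioxide from a 3,6-dihydro-2-pyranone to a diene: -0.4 kcal/mol, 53%. Of every 100 steps of this step's class 0 have the bond in C7-C11's place further along at the saddle point, 83 the one in C8-O2's place, and in 17 the two are level or no call can be made; for this step no call can be made. On a next step of this step's class allow for 3 points to either side of the class's median: eight of ten or more of its steps lie within that. At the more reliable ωB97M-V/def2-TZVP the median reaction energy for the Diels-Alder reaction of a 2-pyrone with an alkene would be about -21 kcal/mol in place of -14.4 kcal/mol.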